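Bonds to sort out in `Brc1ccc([C:9]#[N+:3][N-:4][C:5]2=[C:2]([CH3:6])CCC2)cc1>>Brc1ccc(/[CH:9]=[N:3]/[N:4]=[C:5]2/CCC[C:2]2=[CH2:6])cc1`: H6-C9 has to form and H6-C6 has to break. The step drawn here, read from left to right, is a [1,6] shift of hydrogen from a methyl group, cis to the dipole on the far carbon of the vinyl group, to the nitrile carbon of an N-vinyl nitrile imine, giving an azine. This shift is one of two rival steps of this nitrile imine, and this calculation does not show it to beat the other, ring closure to a 4H-pyrazole. Reactant first. It is the nitrile imine, with C9 triple-bonded to N3; N3 carries the formal plus charge and its neighbour N4 carries the formal minus charge. The other substituent on C9 is a benzene ring with bromine para to C9, and C9 has no hydrogen in this structure. N4 is singly bonded to C5, a member of a five-membered carbocycle. C5 is double-bonded to its ring neighbour C2, and three methylene carbons close the ring between them. C2 bears the methyl carbon C6, and H6 is one of the three hydrogens on C6. Counting the chain C6, C2, C5, N4, N3, C9 gives six atoms, with the carbon that gives up H6 at one end and the carbon that receives it at the other. Now the product, an azine with no formal charges. C9 holds the former H6, next to the benzene ring, and N3-C9, triple in the reactant, is double here. C5-N4 rises to a double bond and C2-C5 drops to a single bond. C6-C2 rises to a double bond, outside the ring, and C6 is a methylene end with two hydrogens. The level is B3LYP-D3(BJ)/def2-SVP throughout, and the kind of energy is electronic; each barrier stands above the reactant at its lowest located minimum; the geometries are those optimised in the gas phase, and a solvent model enters by single-point energies on them. This step's barrier is 25.2 kcal/mol in the gas phase and 24.9 kcal/mol in a conductor-like polarizable continuum model of toluene, and the shift is -0.3 kcal/mol. Across the 99 steps counted in this class, the same change of medium shifts the barrier by -0.3 kcal/mol in the median, and by -0.5 kcal/mol to -0.1 kcal/mol in eight of ten; this step belongs to those counted and lies within that span. Should a further step of the class come up, the class's rule gives that step's barrier in the conductor-like model of toluene as the one in the gas phase less 0.3 kcal/mol, in most cases within 0.2 kcal/mol (so far does the span reach from its median); no error of a continuum model is in that margin, only the spread of the shift; the margin of this class is larger than half of its median shift (0.2 kcal/mol against 0.3 kcal/mol): in eight of ten counted steps the barrier shifts the same way, by -0.5 kcal/mol at one end and -0.1 kcal/mol at the other, so the class gives the direction and not the size. For the step at hand, 25.2 kcal/mol less 0.3 kcal/mol gives 24.9 kcal/mol, the very value computed in the conductor-like model of toluene, to the tenth; the barrier in the gas phase, left as it is, lies 0.3 kcal/mol from the value computed in the conductor-like model of toluene.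

How often such an estimate holds was counted on some computed cases of the class; for further cases it may hold less often.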